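The methylthio member: `COC(=O)C[C:1]#[N+:6][S-:3].CS[CH:9]=[CH2:7]>>COC(=O)C[C:1]1=[N:6][S:3][CH2:7][C@@H:9]1SC`

The methoxy member: `COC(=O)C[C:1]#[N+:6][S-:3].CO[CH:9]=[CH2:7]>>COC(=O)C[C:1]1=[N:6][S:3][CH2:7][C@@H:9]1OC`

As drawn, from left to right, either reaction is a 1,3-dipolar cycloaddition of a nitrile sulfide to an alkene.

Same in both members: the nitrile sulfide, with C1 at one end of the dipole, N6 in the middle and S3 at the other end. C1 carries a methylene group, and that methylene carries a methyl ester. The partner in each case is an alkene with one substituent: C9 bears the group, and C7 is a bare methylene end.

Two bonds form in both members, C1-C9 and S3-C7, and none is drawn as breaking outright. C9-C7 drops to a single bond. C1-N6, drawn triple in the nitrile sulfide, is double in the product.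

The one change is the group on C9: a methylthio group in the methylthio member, a methoxy group in the methoxy member. It sits directly on a reacting atom, attached through sulfur in the first case and through oxygen in the second. The ester group is further off, separated from C1 by the methylene.

Each product is a five-membered ring containing a nitrogen-sulfur bond, a dihydroisothiazole. In it, C9 keeps its group and lies between C1 and C7, and C1 keeps the ester side chain.

All barriers here are electronic energies in the gas phase; for either member a barrier is the height above the separated molecules; no lower barrier is named where the two lie within 1.0 kcal/mol; one set of geometries, from B3LYP-D3(BJ)/def2-SVP, serves both levels.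

At B3LYP-D3(BJ)/def2-SVP one finds a barrier of 3.4 kcal/mol for the methylthio member and of 5.0 kcal/mol for the methoxy member: the two lie 1.6 kcal/mol apart, and the methylthio member has the lower barrier.

The methylthio member comes to a barrier of 7.2 kcal/mol at B3LYP-D3(BJ)/def2-TZVP, the methoxy member to one of 9.4 kcal/mol; between the two lies a gap of 2.2 kcal/mol, the methylthio member being the lower.

Set against B3LYP-D3(BJ)/def2-SVP, B3LYP-D3(BJ)/def2-TZVP moves the methylthio member's barrier by +3.8 kcal/mol and the methoxy member's by +4.4 kcal/mol; the gap between the two, counted as the methoxy member's barrier less the methylthio member's, changes from +1.6 kcal/mol to +2.2 kcal/mol, by 0.6 kcal/mol.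

For the 522 pairs counted in this class, which 364 reactions make up, the median size of a barrier's move is 2.7 kcal/mol, that of a gap's move 0.4 kcal/mol; 0.8 kcal/mol or less holds for eight of ten gaps; the order that is called at B3LYP-D3(BJ)/def2-SVP, in 284 pairs, stands at B3LYP-D3(BJ)/def2-TZVP in 254, is turned round in none and is too close to call in 30; the count holds this pair too.

With a further pair of the class in view, the estimate of the gap at B3LYP-D3(BJ)/def2-TZVP is the gap at B3LYP-D3(BJ)/def2-SVP, to within 0.8 kcal/mol in eight cases of ten; a single barrier is another matter: its median move, 2.7 kcal/mol, is at least twice the gap's, 0.4 kcal/mol; these numbers are on the change of level alone, not on how true either level is.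

Here the gap moves by 0.6 kcal/mol and so lies within the 0.8 kcal/mol that eight of ten keep; the pair's order holds: the methylthio member has the lower barrier at B3LYP-D3(BJ)/def2-SVP and at B3LYP-D3(BJ)/def2-TZVP.

How often such an estimate holds was counted on some computed cases of the class; for further cases it may hold less often.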